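`N[CH:2](/[N:1]=[C:8](/C=O)[CH3:4])[CH3:5]`

A: C2 carries an amino group, the methyl carbon C5 and N1. C8 carries a formyl group and the methyl carbon C4, and it is doubly bonded to N1. As drawn, the step is `N[CH:2](/[N:1]=[C:8](/C=O)[CH3:4])[CH3:5]>>N/[CH:2]=[N:1]/[C:8](C=O)=[CH2:4].[CH4:5]`.

B: Which bonds must change?

A: H4 moves from C4 to C5: C4-H4 breaks and C5-H4 forms. C2-C5 breaks and methane leaves. C4-C8 rises to a double bond, C8-N1 drops to a single bond and C2-N1 rises to a double bond. The reacting atoms form a ring of six atoms at the transition state.

B: What should one expect from those structures alone?

A: The forecaster expected a very demanding step for this loss of methane. It mistook C2-C5 for an unactivated single bond, though that bond is aza-allylic and lies next to the amino group, and it reasoned that C5 would be a poor receiver of H4. It expected conjugation with the formyl group and donation from the amino group to ease the barrier only somewhat.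

B: And the sequence?

A: The forecaster expected the transfer of H4 from C4 to C5 to run ahead. It reasoned that C2-C5 would lengthen substantially only as C5 acquired hydrogen.

B: Position and shape?

A: The forecaster judged the transition state central and the path one stage.

B: Then to the calculation. What are its terms?

A: Energies are given in electronic energy at B3LYP-D3(BJ)/def2-SVP in the gas phase, unless something else is named, and a barrier is counted from the minimum at the reactant end of the path. In addition, charges are IAO charges and bond orders are Wiberg bond orders in the IAO basis.

B: Where do C5-H4, C4-H4 and C2-C5 stand at a point on the climb?

A: 25% into the stretch of the path in which the bonds change, the electronic energy at B3LYP-D3(BJ)/def2-SVP in the gas phase stands at 41.6 kcal/mol above the minimum at the reactant end of the path; C5-H4 is 2.06 Å long (bond order 0.04), C4-H4 is 1.09 Å long (0.89), C2-C5 is 2.12 Å long (0.71).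

B: Where does the transition state lie?

A: The transition state lies at 63% of the stretch of the path in which the bonds change. The blind forecast that the transition state would be central holds: judged by how far the bond changes have come at the transition state, 43% on average (under 40% early, over 60% late), the transition state is central; the per cent of the stretch says where it lies on the way, which is another measure.

B: Which of the changing bonds has come furthest there?

A: At the transition state, C2-C5 is further along than C5-H4, and at the transition state, C2-C5 is further along than C4-H4. C4-H4 and C5-H4 are about equally far along at the transition state.

B: Do the bonds change together or one after the other?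

A: Along the path C2-C5 changes before C5-H4. The blind forecast that C4-H4 would change before C2-C5 along the path does not hold: along the path C4-H4 lags behind C2-C5. C2-C5 is half changed at 48% of the stretch of the path in which the bonds change; C4-H4 is half changed at 70% of that stretch; C5-H4 is half changed at 70% of that stretch. As for the course of the path, the blind forecast that the path would run in one stage holds: along the path the bonds change in one stage.

B: How high is the saddle point?

A: The climb comes out as a barrier in electronic energy above the minimum at the reactant end of the path at ωB97M-V/def2-TZVP//B3LYP-D3(BJ)/def2-SVP in the gas phase that comes to 67.2 kcal/mol. Beside it stands a barrier in electronic energy above the minimum at the reactant end of the path at B3LYP-D3(BJ)/def2-SVP in the gas phase that comes to 56.3 kcal/mol. The blind forecast of 64.0 kcal/mol for the barrier in electronic energy above the minimum at the reactant end of the path at B3LYP-D3(BJ)/def2-SVP in the gas phase came out 7.7 kcal/mol too high.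

B: What do C5-H4, C4-H4 and C2-C5 show beyond the saddle point?

A: 74% into the stretch of the path in which the bonds change, the electronic energy at B3LYP-D3(BJ)/def2-SVP in the gas phase stands at 49.0 kcal/mol above the minimum at the reactant end of the path; C5-H4 is 1.35 Å long (bond order 0.63), C4-H4 is 1.49 Å long (0.31), C2-C5 is 2.47 Å long (0.14). At 74% of that stretch the path is not yet at its end: the energy there lies 44.4 kcal/mol above the minimum at the product end of the path. The calculation gives a reaction energy of 4.6 kcal/mol in electronic energy between the minima at the two ends of the path at B3LYP-D3(BJ)/def2-SVP in the gas phase.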